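Question: for the ring closure of `C[Si](C)(C)C#[N+][O-]` with `C=C(Cl)C=O` to give `C[Si](C)(C)C1=NO[C@](Cl)(C=O)C1`, follow the bond changes along the computed path and state where the top of the climb lies, how high it is, and in what sequence the new bonds are made.

Start with what the drawn structures show. In `C[Si](C)(C)[C:3]#[N+:9][O-:7]` the carbon C3 carries a trimethylsilyl group and is triply bonded to N9, which bears a formal positive charge. N9 is bonded in turn to O7, which bears a formal negative charge. In `O=C[C:2](Cl)=[CH2:6]` the carbon C2 carries a chlorine atom and an aldehyde group, and it is doubly bonded to C6, an unsubstituted methylene end. The product `C[Si](C)(C)[C:3]1=[N:9][O:7][C@:2](Cl)(C=O)[CH2:6]1` holds a ring of five atoms as drawn. In that ring C3 is joined to C6 and O7 is joined to C2. Two bonds form: C3-C6 forms and O7-C2 forms. Within the partners, C3-N9 drops to a double bond and C6-C2 drops to a single bond. At the transition state the reacting atoms form a ring of five atoms, and the aldehyde carbonyl group is s-cis to the reacting C6-C2 double bond.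

Three things are open. Where on the path does the transition state lie? How high is it? Do the two new bonds close in step, or one after the other?

Two conventions come before any number. On energies: unless something else is named, an energy here is an electronic energy at B3LYP-D3(BJ)/def2-SVP in the gas phase, and a barrier is counted from the complex of the two partners. On the electronic measures: the bond orders are of Wiberg's kind, in the IAO basis and the charges are IAO charges.

Now walk the path from the reactant end. The things to look at on the way up are the two gaps that must close, the one between the silyl-bearing carbon and the methylene end, and the one between the oxygen and the chlorine-bearing carbon. In the calculation, at 25% of the stretch of the path in which the bonds change the electronic energy at B3LYP-D3(BJ)/def2-SVP in the gas phase is 17.2 kcal/mol above the complex of the two partners, with C3-C6 at 2.14 Å (bond order 0.29), O7-C2 at 2.48 Å (0.12).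

Where is the top? According to the computed path, the transition state lies at 33% of the stretch of the path in which the bonds change. The climb to it comes out as a barrier of 18.3 kcal/mol in electronic energy above the complex of the two partners at B3LYP-D3(BJ)/def2-SVP in the gas phase. A single-point energy on the same geometries yields a barrier of 21.9 kcal/mol in electronic energy above the complex of the two partners at ωB97M-V/def2-TZVP//B3LYP-D3(BJ)/def2-SVP in the gas phase.

Next comes the question of sequence. As for the two new bonds, along the path C3-C6 changes before O7-C2.

What remains is the product end, where the same two distances and their bond orders are worth reading again beside the energy. Close to the end of the bond changes, at 96% of the stretch of the path in which the bonds change the electronic energy at B3LYP-D3(BJ)/def2-SVP in the gas phase is 15.3 kcal/mol below the complex of the two partners, with C3-C6 at 1.52 Å (bond order 0.99), O7-C2 at 1.54 Å (0.87).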